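`[CH2:9]=[N+:5]=[N-:7].CN(C)C(=O)[C:6](C)=[CH2:3]`

Two new bonds have to be made here: C9-C3 forms between the two carbon ends, and N7-C6 forms between the terminal nitrogen of one molecule and the substituted alkene carbon of the other. Nothing is severed outright: C9-N5 drops to a single bond and C3-C6 drops to a single bond, so each of these pairs of atoms stays joined in the product. The whole change is written `[CH2:9]=[N+:5]=[N-:7].CN(C)C(=O)[C:6](C)=[CH2:3]>>CN(C)C(=O)[C@:6]1(C)[N:7]=[N:5][CH2:9][CH2:3]1`.

The three-atom component is diazomethane, `[CH2:9]=[N+:5]=[N-:7]`. C9 is a methylene carbon doubly bonded to the central atom N5, which carries a formal positive charge, and N5 is doubly bonded to the terminal atom N7, which carries a formal negative charge. Nothing else is attached to this chain.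

The other component is `CN(C)C(=O)[C:6](C)=[CH2:3]`, an amide of methacrylic acid with two methyl groups on its nitrogen. Its carbon-carbon double bond joins C3, a bare methylene end with two hydrogens, to C6. C6 carries two groups: a methyl group and the dimethylamide group, the latter attached through its carbonyl carbon.

The product, `CN(C)C(=O)[C@@:6]1(C)[CH2:3][CH2:9][N:5]=[N:7]1`, is a five-membered ring of three carbon atoms and two adjacent nitrogen atoms. Going round the ring from C6, the atoms run N7, N5, C9, C3 and back to C6. As drawn, N5 and N7 are linked by a double bond, as they are in the open chain, and the formal charges are gone. The methyl group and the dimethylamide group both stay on C6, now a ring carbon with four different neighbours, drawn with one configuration. C3 and C9 are ring methylene groups, each keeping its two hydrogens. The amide nitrogen keeps its two methyl groups, and the carbonyl group stands outside the ring, attached to C6. Every atom of both molecules is present in the product.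

55 reactions that we have computed ourselves make up a card of this reaction's class: each, as drawn, a 1,3-dipolar cycloaddition of a diazo compound to an alkene, each with a path that joins its two ends; all of them are computed here along the path that bonds the substituted carbon of the alkene to the nitrogen end of the dipole, pair a diazo compound with a 1,1-disubstituted alkene, and vary in the group on the diazo carbon and in the second group on the carbon that bears a methyl group. Energies are electronic energies at ωB97M-V/def2-TZVP//B3LYP-D3(BJ)/def2-SVP in the gas phase; a barrier counts from the separated molecules. From 11.4 kcal/mol to 22.4 kcal/mol run the middle eight tenths of the card's barriers; the median of all is 16.9 kcal/mol. With each member left out in turn, the median of the others misses its barrier by 3.8 kcal/mol on the mean and comes within two kcal/mol for 31% of them. Left out in its turn, this reaction is given 16.9 kcal/mol. The barrier from the calculation itself is 13.6 kcal/mol. That lies inside the span of the card's middle eight tenths. The estimate missed by 3.3 kcal/mol, too high; that is about as large as the card's mean error of 3.8 kcal/mol. At the saddle point, for C9-C3 the card's middle eight tenths run from 2.11 Å to 2.24 Å, the card's estimate is 2.20 Å, the calculated length 2.13 Å; for N7-C6 the card's middle eight tenths run from 2.21 Å to 2.47 Å, the card's estimate is 2.32 Å, the calculated length 2.47 Å. By how far its bonds have changed, this is an early transition state.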